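`Br[C:3]([CH:7]=[CH2:8])=[CH2:6].COC(OC)/[CH:2]=[N:5]/C`

C8-C2 and C6-N5 are the two bonds that have to be made in `Br[C:3]([CH:7]=[CH2:8])=[CH2:6].COC(OC)/[CH:2]=[N:5]/C>>COC(OC)[C@H:2]1[CH2:8][CH:7]=[C:3](Br)[CH2:6][N:5]1C`. As drawn, from left to right, this step is a hetero-Diels-Alder reaction of a diene with a heterodienophile. No bond is broken outright. C2-N5 drops to a single bond, C8-C7 drops to a single bond, and C3-C6 drops to a single bond, and C7-C3 rises to a double bond. In the diene, C3 carries the bromine. In the heterodienophile, C2 carries the dimethoxymethyl group and N5 carries a methyl group. The product is a six-membered ring of N5, C2, C8, C7, C3 and C6, with the bromine still on C3 and a new stereocentre at C2. The transition state is exo, and its reacting atoms form a ring of six atoms.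

How high does this saddle point lie? Does one number answer that, or does the answer depend on the kind of energy quoted? And where does the step lead?

For the energies that come next, here the level is ωB97M-V/def2-TZVP//B3LYP-D3(BJ)/def2-SVP in the gas phase, energies are told in electronic energy and a barrier is measured from the separated molecules, save where something else is named. The calculation finds a barrier of 22.1 kcal/mol in electronic energy above the separated molecules at ωB97M-V/def2-TZVP//B3LYP-D3(BJ)/def2-SVP in the gas phase. Zero-point vibration enters next, and the saddle point then carries a barrier of 24.0 kcal/mol in electronic energy with zero-point energy above the separated molecules at ωB97M-V/def2-TZVP//B3LYP-D3(BJ)/def2-SVP in the gas phase. Thermal terms lead on to enthalpy, with a barrier of 23.3 kcal/mol in enthalpy above the separated molecules at ωB97M-V/def2-TZVP//B3LYP-D3(BJ)/def2-SVP in the gas phase. The free energy of activation is the difference in Gibbs free energy between the transition state and the separated reactants in their standard state, the quantity that enters the rate constant of transition-state theory. In its harmonic form this quantity comes to a barrier of 37.6 kcal/mol in free energy (harmonic, 1 atm) above the separated molecules at ωB97M-V/def2-TZVP//B3LYP-D3(BJ)/def2-SVP in the gas phase. Handling the low modes after Grimme yields a barrier of 38.4 kcal/mol in free energy (low modes after Grimme, 1 atm) above the separated molecules at ωB97M-V/def2-TZVP//B3LYP-D3(BJ)/def2-SVP in the gas phase. The standard state is the final choice, and for the harmonic form it produces a barrier of 35.7 kcal/mol in free energy (harmonic, 1 M) above the separated molecules at ωB97M-V/def2-TZVP//B3LYP-D3(BJ)/def2-SVP in the gas phase. With the Grimme treatment, the same standard state leads to a barrier of 36.5 kcal/mol in free energy (low modes after Grimme, 1 M) above the separated molecules at ωB97M-V/def2-TZVP//B3LYP-D3(BJ)/def2-SVP in the gas phase.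

The step has a -36.5 kcal/mol reaction energy in electronic energy between the minima at the two ends of the path at ωB97M-V/def2-TZVP//B3LYP-D3(BJ)/def2-SVP in the gas phase. The calculation also yields a -36.3 kcal/mol reaction energy in electronic energy between the minima at the two ends of the path at B3LYP-D3(BJ)/def2-SVP in the gas phase.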